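Take a look at this step with me: `C=[C:7]=[C:4](N)/[N:8]=[CH:1]\C>>C=[C:7]1[N:8]2[C@@:4]1(N)[C@H:1]2C`.

The forecaster thought this closure would be an intrinsically difficult one. What is on the drawing that could prompt such a thought? Read the left side with me. The terminal methylene is double bonded to C7, C7 is double bonded to C4, and C4 carries the amino group and a single bond to N8. N8 is double bonded to C1, and C1 carries the methyl group. Now read the right side. Two three-membered rings share one edge, and C7 keeps the methylene as an exocyclic double bond. You can count the changes yourself. Two bonds form, C4-C1 and N8-C7. Nothing breaks outright. C4-C7 drops to a single bond, and C1-N8 drops to a single bond.

So what would somebody make of this with only the structures in hand? The forecaster pictured the two ends having to approach each other across the short C4-N8 bridge. It reasoned that the pi systems would be twisted out of conjugation on the way. The forecaster concluded that the barrier should exceed what ordinary pericyclic closures require.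

And which new bond should run ahead? The amino group on C4 was thought to stabilise some positive character there. The forecaster argued that the lone pair on N8 could assist in reaching toward C7. It expected N8-C7 to run somewhat ahead of C4-C1, a contact that it pictured between an allene carbon and an imine carbon bearing a methyl group.

What should the saddle point look like, then? The forecaster judged that the step should be strongly uphill, and that a transition state on such a step should resemble the product. It expected both forming bonds to be short already at that point, and it expected the transition state to be late.

Now let us turn to the calculation. What follows is electronic energy at ωB97M-V/def2-TZVP on geometries from B3LYP-D3(BJ)/def2-SVP in the gas phase wherever nothing else is named, with each barrier counted from the minimum at the reactant end of the path. How high is the climb? On the geometries optimised at B3LYP-D3(BJ)/def2-SVP, the saddle point's and those of the minima on both sides, the barrier in electronic energy above the minimum at the reactant end of the path in the gas phase comes to 66.0 kcal/mol at B3LYP-D3(BJ)/def2-SVP, 63.2 kcal/mol at M06-2X/def2-TZVP and 63.5 kcal/mol at ωB97M-V/def2-TZVP. The blind forecast of 55.0 kcal/mol for the barrier in electronic energy above the minimum at the reactant end of the path at ωB97M-V/def2-TZVP//B3LYP-D3(BJ)/def2-SVP in the gas phase lies 8.5 kcal/mol under the calculated value. For the step as a whole, the calculation gives a 13.8 kcal/mol reaction energy in electronic energy between the minima at the two ends of the path at ωB97M-V/def2-TZVP//B3LYP-D3(BJ)/def2-SVP in the gas phase.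

What about the geometry? Take the new carbon-carbon bond. The optimised structures have a C4-C1 distance of 1.48 Å at the product end of the path and a C4-C1 distance of 1.63 Å at the transition state. The forecast of 1.95 Å for C4-C1 is 0.32 Å longer than the calculated value. Move over to the new nitrogen-carbon bond. Here the computed path has an N8-C7 distance of 1.40 Å at the product end of the path and an N8-C7 distance of 2.23 Å at the transition state. The forecast of 1.85 Å for N8-C7 is 0.38 Å shorter than the calculated value.

You can also ask what the atoms of that second contact carry. Charges are IAO charges and bond orders are Wiberg bond orders in the IAO basis, at B3LYP-D3(BJ)/def2-SVP. The calculation assigns C7 a charge of -0.11 e on C7 at the reactant end of the path and a charge of 0.11 e on C7 at the transition state. For N8, the corresponding entries are a charge of -0.26 e on N8 at the reactant end of the path and a charge of -0.43 e on N8 at the transition state.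

What does the motion across the saddle point look like? The transition state has a single imaginary frequency of 349i cm-1. Of the stretching of the two forming bonds in the imaginary mode, C4-C1 makes up 59%.

How far has each bond come by then? The saddle point carries a C4-C1 bond order of 0.66 at the transition state and an N8-C7 bond order of 0.41. The bonds of the starting skeleton stand at a C4-C7 bond order of 1.33, a C4-N8 bond order of 0.85 and a C1-N8 bond order of 1.21. C4-C1 has made 66% of its change in bond order, while N8-C7 has made 35% of its change in bond order. At the transition state, C4-C1 is further along than N8-C7. The blind forecast that N8-C7 would run ahead does not hold. The calculation assigns a synchronicity of 0.69 at the transition state. The path runs in two stages through a single transition state, with no minimum between them. On average the two forming bonds stand at 50% of their change in bond order at the transition state. The blind forecast that the transition state would be late does not hold: the transition state is central.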